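Two bonds have to be made in `F/[CH:6]=[CH:7]/[CH:5]=[CH2:4].Clc1ccccc1[CH:3]=[O:9]>>F[C@@H:6]1[CH:7]=[CH:5][CH2:4][O:9][C@@H:3]1c1ccccc1Cl`: C6-C3 and C4-O9. No bond breaks outright. C3-O9 drops to a single bond, C6-C7 and C5-C4 each drop to a single bond, and C7-C5 rises to a double bond. The drawn product holds a ring of six atoms: C3, C6, C7, C5, C4 and O9.

That reaction carries a 2-chlorophenyl group on C3. A second reaction takes the same diene, `[CH2:4]=[CH:5]/[CH:7]=[CH:6]/F`, and differs in one group: its aldehyde is `N#Cc1cccc([CH:3]=[O:9])c1`, with a 3-cyanophenyl group on C3. The varied group therefore stands directly on an atom that gains a bond. What has to be known? Does the barrier differ at all, and by how much? How far has C6-C3, the bond at the changed atom, come in each member? How far has C4-O9 come, given that O9 is bonded to C3? And where does each reaction end?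

The barrier comes first, and a barrier means nothing until its terms are stated: here the level is ωB97M-V/def2-TZVP//B3LYP-D3(BJ)/def2-SVP in the gas phase, energies are told in electronic energy and a barrier is measured from the separated molecules, save where something else is named. With those terms fixed, going from the 2-chlorophenyl member to the 3-cyanophenyl member lowers the barrier in electronic energy above the separated molecules at ωB97M-V/def2-TZVP//B3LYP-D3(BJ)/def2-SVP in the gas phase by 1.4 kcal/mol, from 25.7 kcal/mol to 24.3 kcal/mol.

What do the two transition states look like? In each member the reacting atoms form a ring of six atoms, and the shape is endo. Judging progress needs a yardstick as well: bond orders are Wiberg bond orders in the IAO basis, at B3LYP-D3(BJ)/def2-SVP. Has C6-C3 or C4-O9 come further in the 2-chlorophenyl member? In the calculation, at the transition state of the 2-chlorophenyl member, C4-O9 and C6-C3 are about equally far along. The other member needs its own check: at the transition state of the 3-cyanophenyl member, C4-O9 and C6-C3 are about equally far along. Do the two members differ in how far each bond has come, or in how evenly the bonds change? Set side by side, the two members are about the same in the mean share of their change in bond order that the two forming bonds have made, the share of its change in bond order that C6-C3 has made, the share of its change in bond order that C4-O9 has made and the synchronicity, all at the transition state. Where on the path does the saddle point lie? The computed path places it plainly: the transition state is central in both members.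

A sceptic also wants the end points of the step. Here, the reaction energy in electronic energy between the separate, relaxed molecules of the two sides at ωB97M-V/def2-TZVP//B3LYP-D3(BJ)/def2-SVP in the gas phase for the 2-chlorophenyl member, -26.3 kcal/mol, is lower than that for the 3-cyanophenyl member, -25.2 kcal/mol.

One check remains: how far does the effect on the barrier hang on the level? For comparison, the barrier in electronic energy above the separated molecules at B3LYP-D3(BJ)/def2-SVP in the gas phase for the 2-chlorophenyl member, 19.9 kcal/mol, is higher than that for the 3-cyanophenyl member, 18.4 kcal/mol.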